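`O=[c:1]1[o:3][c:9](-c2ccc(C3CCCC3)o2)[n:7][s:8]1`

Start with what you can see on the page. C1 carries the carbonyl oxygen and has O3 and S8 as neighbours. C9 sits between O3 and N7 and bears a furan ring, and that furan carries a cyclopentyl group at its far position. N7 is bonded to S8. The reactant is a five-membered ring.

Here is the step as drawn: `O=[c:1]1[o:3][c:9](-c2ccc(C3CCCC3)o2)[n:7][s:8]1>>O=[C:1]=[O:3].c1cc([C:9]#[N+:7][S-:8])oc1C1CCCC1`

As drawn, from left to right, this step is a loss of carbon dioxide from a 1,3,4-oxathiazol-2-one to a nitrile sulfide.

Which bonds go? Two bonds break in this step: C9-O3 and S8-C1.

How high should the climb be? The forecaster reasoned that two sigma bonds would have to stretch before the strong new bonds were formed. The furan ring should share out the charge of the developing dipole and ease the barrier somewhat. And the step as a whole? The forecaster reasoned that carbon dioxide would be a very favourable product. The forecaster judged that the reactive nitrile sulfide would cost more than that, and it expected a step mildly uphill in electronic energy.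

So what comes out of the calculation? Unless something else is named, an energy here is an electronic energy at ωB97M-V/def2-TZVP on geometries from B3LYP-D3(BJ)/def2-SVP in the gas phase, and a barrier is counted from the reactant at its lowest located minimum. The calculation finds a 41.0 kcal/mol barrier in electronic energy above the reactant at its lowest located minimum at ωB97M-V/def2-TZVP//B3LYP-D3(BJ)/def2-SVP in the gas phase. The blind forecast of 34.0 kcal/mol for the barrier in electronic energy above the reactant at its lowest located minimum at ωB97M-V/def2-TZVP//B3LYP-D3(BJ)/def2-SVP in the gas phase was 7.0 kcal/mol too low.

Now change the kind of energy. Zero-point energy is the energy of vibration that every molecule keeps even in its lowest state. With that term included you have a 39.0 kcal/mol barrier in electronic energy with zero-point energy above the reactant at its lowest located minimum at ωB97M-V/def2-TZVP//B3LYP-D3(BJ)/def2-SVP in the gas phase. Enthalpy brings a 39.4 kcal/mol barrier in enthalpy above the reactant at its lowest located minimum at ωB97M-V/def2-TZVP//B3LYP-D3(BJ)/def2-SVP in the gas phase. Free energy brings a 37.9 kcal/mol barrier in free energy (harmonic, 1 atm) above the reactant at its lowest located minimum at ωB97M-V/def2-TZVP//B3LYP-D3(BJ)/def2-SVP in the gas phase. Treat the low modes separately and you reach a 38.3 kcal/mol barrier in free energy (low modes after Grimme, 1 atm) above the reactant at its lowest located minimum at ωB97M-V/def2-TZVP//B3LYP-D3(BJ)/def2-SVP in the gas phase. Change the standard state and you read a 38.3 kcal/mol barrier in free energy (low modes after Grimme, 1 M) above the reactant at its lowest located minimum at ωB97M-V/def2-TZVP//B3LYP-D3(BJ)/def2-SVP in the gas phase.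

What about the level of theory? Keep the geometries and vary the method. On the geometries optimised at B3LYP-D3(BJ)/def2-SVP, the saddle point's and those of the minima on both sides, the barrier in electronic energy above the reactant at its lowest located minimum in the gas phase comes to 34.3 kcal/mol at B3LYP-D3(BJ)/def2-SVP, 34.2 kcal/mol at B3LYP-D3(BJ)/6-31G(d), 41.8 kcal/mol at M06-2X/6-31G(d), 37.4 kcal/mol at ωB97X-D/6-311+G(d,p) and 41.0 kcal/mol at ωB97M-V/def2-TZVP. Keep the functional and change the basis set, and set against B3LYP-D3(BJ)/def2-SVP, B3LYP-D3(BJ)/6-31G(d)//B3LYP-D3(BJ)/def2-SVP moves the barrier, counted from the reactant at its lowest located minimum, by 0.1 kcal/mol, which counts as about the same, both in electronic energy in the gas phase. Change the functional as well, and set against B3LYP-D3(BJ)/def2-SVP, M06-2X/6-31G(d)//B3LYP-D3(BJ)/def2-SVP raises the barrier, counted from the reactant at its lowest located minimum, by 7.5 kcal/mol, both in electronic energy in the gas phase. In the third comparison, set against B3LYP-D3(BJ)/def2-SVP, ωB97X-D/6-311+G(d,p)//B3LYP-D3(BJ)/def2-SVP raises the barrier, counted from the reactant at its lowest located minimum, by 3.1 kcal/mol, both in electronic energy in the gas phase.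

And the medium? Going from the gas phase to a conductor-like polarizable continuum model of acetonitrile at B3LYP-D3(BJ)/def2-SVP, in electronic energy, lowers the barrier, counted from the reactant at its lowest located minimum, by 2.3 kcal/mol. With the other model of that solvent, going from the gas phase to the SMD (solvation model based on density) continuum model of acetonitrile at B3LYP-D3(BJ)/def2-SVP, in electronic energy, lowers the barrier, counted from the reactant at its lowest located minimum, by 2.6 kcal/mol. Turn to the second solvent, and going from the gas phase to a conductor-like polarizable continuum model of toluene at B3LYP-D3(BJ)/def2-SVP, in electronic energy, lowers the barrier, counted from the reactant at its lowest located minimum, by 1.2 kcal/mol. With its other model, going from the gas phase to the SMD (solvation model based on density) continuum model of toluene at B3LYP-D3(BJ)/def2-SVP, in electronic energy, lowers the barrier, counted from the reactant at its lowest located minimum, by 1.5 kcal/mol.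

Where does the step lead? The path ends with a reaction energy of 17.6 kcal/mol in electronic energy between the minima at the two ends of the path at ωB97M-V/def2-TZVP//B3LYP-D3(BJ)/def2-SVP in the gas phase. You also find a reaction energy of 8.0 kcal/mol in electronic energy between the minima at the two ends of the path at B3LYP-D3(BJ)/def2-SVP in the gas phase. The separated products show a reaction energy of 21.5 kcal/mol in electronic energy between the separate, relaxed molecules of the two sides at ωB97M-V/def2-TZVP//B3LYP-D3(BJ)/def2-SVP in the gas phase. The blind forecast of 6.0 kcal/mol for the reaction energy in electronic energy between the separate, relaxed molecules of the two sides at ωB97M-V/def2-TZVP//B3LYP-D3(BJ)/def2-SVP in the gas phase was 15.5 kcal/mol too low.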